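Notes on one pair. Start with the drawings. `COC(=O)C[C:6]#[N+:9][S-:2]` and `Fc1ccccc1[C:6]#[N+:9][S-:2]` each carry the chain C6, N9, S2, and each adds to `[CH2:3]=[C:7](C)C=O`, whose C7 bears a methyl group and the aldehyde group while C3 is a bare methylene end. C6-C7 forms and S2-C3 forms. The drawn product has a five-membered ring. The one change sits on C6, an atom that gains a bond. One member has a (methoxycarbonyl)methyl group there, with the ester group one saturated carbon away from C6. The other has a 2-fluorophenyl group, with the fluorine on the ring carbon next to the point of attachment.

From the structures one would expect the aryl ring to stabilise the separated molecule through conjugation, and part of that conjugation should be lost as C6 bonds to C7. The forecaster reasoned that the fluorine would withdraw density from the ring and from C6. The forecaster argued that the ester group would have only a weak pull on C6 across the saturated carbon, and that this member would have no conjugation to lose. The forecaster expected the (methoxycarbonyl)methyl member to have the lower barrier by a gap too wide to call the two equal.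

What follows is electronic energy at ωB97M-V/def2-TZVP on geometries from B3LYP-D3(BJ)/def2-SVP in the gas phase wherever nothing else is named, with each barrier counted from the separated molecules. The blind forecast that the (methoxycarbonyl)methyl member would have the lower barrier holds: the barrier in electronic energy above the separated molecules at ωB97M-V/def2-TZVP//B3LYP-D3(BJ)/def2-SVP in the gas phase for the 2-fluorophenyl member, 5.1 kcal/mol, is higher than that for the (methoxycarbonyl)methyl member, 2.8 kcal/mol. In the calculation, the barrier in electronic energy above the separated molecules at ωB97M-V/def2-TZVP//B3LYP-D3(BJ)/def2-SVP in the gas phase of the 2-fluorophenyl member lies 2.3 kcal/mol above that of the (methoxycarbonyl)methyl member. For the size of that gap, the blind forecast of 1.5 kcal/mol for the gap by which the (methoxycarbonyl)methyl member would lie below the other, both barriers taken in electronic energy above the separated molecules at ωB97M-V/def2-TZVP//B3LYP-D3(BJ)/def2-SVP in the gas phase, came out 0.8 kcal/mol too small, which counts as a hit.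

Now the two saddle points. Bond orders are Wiberg bond orders in the IAO basis and charges are IAO charges, at B3LYP-D3(BJ)/def2-SVP. The group sits on C6. The next bond to ask about is C6-C7, and then S2-C3. The optimised structures show 2.34 Å for C6-C7 and 2.49 Å for S2-C3 at the transition state of the (methoxycarbonyl)methyl member, and 2.35 Å for C6-C7 and 2.43 Å for S2-C3 at the transition state of the 2-fluorophenyl member. Side by side, S2-C3 at the transition state of the 2-fluorophenyl member, 2.43 Å, is shorter than that bond at the transition state of the (methoxycarbonyl)methyl member, 2.49 Å. At the sulfur end, the charge on S2 at the transition state of the (methoxycarbonyl)methyl member, 0.08 e, is more negative than that at the transition state of the 2-fluorophenyl member, 0.11 e. The two members are about the same in the C6-C7 distance, the charge on C6, the charge on C7 and the charge on C3, all at the transition state. The transition state is early in both members.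

At the product end of the step, the reaction energy in electronic energy between the separate, relaxed molecules of the two sides at ωB97M-V/def2-TZVP//B3LYP-D3(BJ)/def2-SVP in the gas phase for the (methoxycarbonyl)methyl member, -50.4 kcal/mol, is lower than that for the 2-fluorophenyl member, -45.2 kcal/mol. Final item for these notes: the barrier in electronic energy above the separated molecules at B3LYP-D3(BJ)/def2-SVP in the gas phase for the 2-fluorophenyl member, 1.8 kcal/mol, is higher than that for the (methoxycarbonyl)methyl member, -1.8 kcal/mol.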